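Frontier orbital energies are where I start, and for those I need the molecules in front of me: `CO/[CH:7]=[CH:9]/[CH:8]=[CH2:6].C[C:3](C1CC1)=[S:5]>>CO[C@H:7]1[CH:9]=[CH:8][CH2:6][S:5][C@:3]1(C)C1CC1`. Partner A is `[CH2:6]=[CH:8]/[CH:9]=[CH:7]/OC`, which bears C6, C7, C8 and C9, and partner B is `C[C:3](=[S:5])C1CC1`, which bears C3 and S5. The calculation places the HOMO of partner A at -5.8 eV at B3LYP-D3(BJ)/def2-SVP and the LUMO of partner A at -0.5 eV at B3LYP-D3(BJ)/def2-SVP. Partner B has the HOMO of partner B at -5.8 eV at B3LYP-D3(BJ)/def2-SVP and the LUMO of partner B at -1.8 eV at B3LYP-D3(BJ)/def2-SVP. A synthetic chemist wants to pair a filled orbital on one molecule with an empty orbital on the other, and there are two ways of doing that. Which pairing has the narrower gap? The gap from the HOMO of partner A to the LUMO of partner B at B3LYP-D3(BJ)/def2-SVP, 4.0 eV, is smaller than the gap from the HOMO of partner B to the LUMO of partner A at B3LYP-D3(BJ)/def2-SVP, 5.3 eV. One convention before going on: by bond order is meant the Wiberg bond order in the IAO basis, by charge the IAO charge, at B3LYP-D3(BJ)/def2-SVP. Does charge then move in that direction as the two molecules meet? Partner A has given up 0.11 e of charge at the transition state, and partner B has taken up 0.11 e of charge at the transition state.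

The step drawn here, read from left to right, is a hetero-Diels-Alder reaction of a diene with a thiocarbonyl compound.

Now for the drawing itself. In partner A, C7 carries a methoxy group and C6 is a methylene end. In partner B, C3 carries a methyl group and a cyclopropyl group, and it is double-bonded to S5. The methoxy end of the chain meets carbon, and the methylene end meets sulfur. C7-C3 forms and C6-S5 forms, and a six-membered ring containing one sulfur closes. C7-C9, C8-C6 and C3-S5 each drop to a single bond, while C9-C8 rises to a double bond. So the new ring keeps one carbon-carbon double bond, and the old carbon-sulfur double bond is gone.

What does the saddle point look like, and how far has each new bond come? Its six reacting atoms form a ring, exo with cyclopropyl as the reference group. The optimised structure has C7-C3 at 2.37 Å and C6-S5 at 2.26 Å at the transition state. The finished ring has C7-C3 at 1.57 Å at the product end of the path and C6-S5 at 1.84 Å. Which of the new bonds has come further? The bond order of C6-S5 at the transition state, 0.50, is larger than that of C7-C3, 0.30. C7-C3 stands at 32% of its change in bond order at the transition state, and C6-S5 stands at 50% of its change in bond order. C6-S5 is further along than C7-C3 at the transition state. Is there an intermediate on the way, and where does the saddle point lie between the two ends? The path runs in one stage, and the transition state is central.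

Only now comes the question of how high the climb is. Here, what follows is electronic energy with zero-point energy at ωB97M-V/def2-TZVP on geometries from B3LYP-D3(BJ)/def2-SVP in the gas phase, with each barrier counted from the separated molecules, wherever nothing else is named. The calculation arrives at a barrier of 17.5 kcal/mol above the separated molecules, in electronic energy with zero-point energy at ωB97M-V/def2-TZVP//B3LYP-D3(BJ)/def2-SVP in the gas phase. What does it cost to bend each molecule into shape? The electronic distortion energy of partner A at B3LYP-D3(BJ)/def2-SVP in the gas phase, 18.8 kcal/mol, is larger than that of partner B, 8.6 kcal/mol. Against that stands the attraction between the two, and the 18.8 kcal/mol of electronic energy to distort partner A, the 8.6 kcal/mol of electronic energy to distort partner B and the electronic interaction energy of -17.7 kcal/mol between them add up to the barrier of 9.7 kcal/mol in electronic energy above the separated molecules at B3LYP-D3(BJ)/def2-SVP in the gas phase. What about a surrounding medium, since these reactions are run in one? At B3LYP-D3(BJ)/def2-SVP, in electronic energy, the SMD (solvation model based on density) continuum model of toluene in place of the gas phase raises the barrier, counted from the separated molecules, by 1.7 kcal/mol. For the other solvent, at B3LYP-D3(BJ)/def2-SVP, in electronic energy, the SMD (solvation model based on density) continuum model of acetonitrile in place of the gas phase raises the barrier, counted from the separated molecules, by 2.3 kcal/mol. Where does the step end? The ring closes with a reaction energy that comes to -27.2 kcal/mol between the separate, relaxed molecules of the two sides, in electronic energy with zero-point energy at ωB97M-V/def2-TZVP//B3LYP-D3(BJ)/def2-SVP in the gas phase.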